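`O=[C:6]=[C:5](OC(F)(F)F)OC(F)(F)F.FC(F)(F)[C:8]#[CH:7]`

The drawn structures place two trifluoromethoxy groups on C5, the outer carbon of the ketene, while its neighbour C6 carries the carbonyl oxygen. In the alkyne, C8 bears a trifluoromethyl group and C7 bears a hydrogen. The reaction as drawn is `O=[C:6]=[C:5](OC(F)(F)F)OC(F)(F)F.FC(F)(F)[C:8]#[CH:7]>>O=[C:6]1[C:5](OC(F)(F)F)(OC(F)(F)F)[C:8](C(F)(F)F)=[CH:7]1`. As drawn, from left to right, this step is a [2+2] cycloaddition of a ketene with an alkyne to a cyclobutenone. C5-C8 and C6-C7 are the new bonds, C5-C6 drops to a single bond and C7-C8 drops to a double bond, so C5, C6, C7 and C8 close a ring of four carbons.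

The saddle point of this step and the minima on both sides were optimised at B3LYP-D3(BJ)/def2-SVP in gas phase, and each further level in this discussion is a single point on those geometries. How high is the barrier at the level of the optimisation? What do the other levels give for the barrier and for the reaction energy, and how far do their barriers differ from the first value? Unless something else is named, an energy here is an electronic energy at B3LYP-D3(BJ)/def2-SVP in the gas phase and a barrier is counted from the separated molecules.

The climb to the saddle point comes out as a 14.9 kcal/mol barrier at B3LYP-D3(BJ)/def2-SVP in the gas phase, in electronic energy, above the separated molecules. From reactants to product, the step carries a -60.6 kcal/mol reaction energy at B3LYP-D3(BJ)/def2-SVP in the gas phase, in electronic energy, between the separate, relaxed molecules of the two sides.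

The next level, B3LYP-D3(BJ)/6-31G(d), keeps the functional of the optimisation and uses another basis set. Its single points yield a 12.3 kcal/mol barrier at B3LYP-D3(BJ)/6-31G(d)//B3LYP-D3(BJ)/def2-SVP in the gas phase, in electronic energy, above the separated molecules. For the step as a whole, they yield a -63.3 kcal/mol reaction energy at B3LYP-D3(BJ)/6-31G(d)//B3LYP-D3(BJ)/def2-SVP in the gas phase, in electronic energy, between the separate, relaxed molecules of the two sides. With B3LYP-D3(BJ)/def2-SVP as the reference, B3LYP-D3(BJ)/6-31G(d)//B3LYP-D3(BJ)/def2-SVP gives a barrier, counted from the separated molecules, that is 2.6 kcal/mol lower, in electronic energy in the gas phase.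

The remaining level, M06-2X/def2-TZVP, has both another functional and another basis set. Its single points place the saddle point at a 22.7 kcal/mol barrier at M06-2X/def2-TZVP//B3LYP-D3(BJ)/def2-SVP in the gas phase, in electronic energy, above the separated molecules. Between reactants and product they give a -54.8 kcal/mol reaction energy at M06-2X/def2-TZVP//B3LYP-D3(BJ)/def2-SVP in the gas phase, in electronic energy, between the separate, relaxed molecules of the two sides. With B3LYP-D3(BJ)/def2-SVP as the reference, M06-2X/def2-TZVP//B3LYP-D3(BJ)/def2-SVP gives a barrier, counted from the separated molecules, that is 7.8 kcal/mol higher, in electronic energy in the gas phase.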